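`CS[C:4](=[S:5])[O:8][c:7]1ccccc1C(=O)C(F)(F)F>>CS[C:4]([S:5][c:7]1ccccc1C(=O)C(F)(F)F)=[O:8]`

`COc1cccc[c:7]1[O:8][C:4](SC)=[S:5]>>COc1cccc[c:7]1[S:5][C:4](SC)=[O:8]`

The two reactions shown share their class: either one, taken from left to right as drawn, is a 1,3 shift of an aryl group from oxygen to sulfur in O-aryl thiono compounds.

The trifluoroacetyl member and the methoxy member share the same four reacting atoms: C4, S5, C7 and O8. On the left-hand side of each reaction stands a molecule in which the ring carbon C7 is bonded to O8, O8 is bonded to C4, and C4 is joined to S5 by a double bond; C4 also bears a methylsulfanyl group. On the right-hand side stands an isomer of that molecule, with the same ring and the same methylsulfanyl group. C7-S5 is its new bond, and C7-O8 is lost. C4-S5 drops to a single bond, and O8-C4 rises to a double bond. The ring is now attached through S5, and C4 carries O8 as its doubly bonded atom.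

The one group changed from one member to the other is a ring substituent. The trifluoroacetyl member has a trifluoroacetyl group, attached through its carbonyl carbon. The methoxy member has a methoxy group, attached through its oxygen. On both sides of each reaction, this group stands on the ring carbon next to C7. It therefore sits next to an atom whose bonds change, and it is not on such an atom itself.

Right-hand side less left-hand side, taken between the reactant and the product, each at its lowest located minimum: that is either member's reaction energy; two reaction energies within 1.0 kcal/mol of each other are too close to call; otherwise the more negative one is named as the lower; neither the level nor the medium changes: each number is a reaction energy at B3LYP-D3(BJ)/def2-SVP in the gas phase; neither kind of energy has structures of its own: structures and harmonic frequencies are those of B3LYP-D3(BJ)/def2-SVP; zero-point correction means adding, for each molecule, the energy that its harmonic vibrations keep at absolute zero.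

In electronic energy, -11.9 kcal/mol is computed as the reaction energy of the trifluoroacetyl member, -14.3 kcal/mol as that of the methoxy member; the two differ by 2.4 kcal/mol, with the methoxy member the lower.

For the reaction energy in the zero-point-corrected energy the calculation returns -12.5 kcal/mol for the trifluoroacetyl member and -14.8 kcal/mol for the methoxy member; the difference comes to 2.3 kcal/mol, and the lower value belongs to the methoxy member.

On paper, the methoxy member's reaction forwards and the trifluoroacetyl member's backwards add up to an exchange, whose energy is the methoxy member's reaction energy less the trifluoroacetyl member's.

The step from electronic energy to the zero-point-corrected energy changes the reaction energy of the trifluoroacetyl member by -0.6 kcal/mol and that of the methoxy member by -0.5 kcal/mol; with its sign, the difference is -2.4 kcal/mol before and -2.3 kcal/mol after the change, 0.1 kcal/mol apart.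

For 160 counted pairs from 145 reactions of the class, the median shift of a reaction energy is 0.6 kcal/mol in size, the median change of a difference 0.1 kcal/mol; eight in ten differences change by 0.1 kcal/mol or less; a lower member can be named in electronic energy in 60 pairs: in the zero-point-corrected energy the same member is lower in 57, the other in none, and the call is too close in 3; this pair is one of the pairs counted for the class.

Given a further pair from this class, take the difference in the zero-point-corrected energy to be its value in electronic energy: within 0.1 kcal/mol of that value eight times out of ten; the lower member stays the lower in 57 of 60 pairs that can be ranked; single reaction energies are shifted at least twice as much, 0.6 kcal/mol against 0.1 kcal/mol in the median; the accuracy of the harmonic treatment is not what these counts test.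

This pair's own difference changes by 0.1 kcal/mol between the two settings, within the rule's 0.1 kcal/mol; and the methoxy member keeps the lower reaction energy from electronic energy to the zero-point-corrected energy.

How often such an estimate holds was counted on some computed cases of the class; for further cases it may hold less often.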